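Let us begin with what the forecaster had in front of it: the structures, the bonds that change, the level of theory, the medium and the questions to answer. It had no number from the calculation, neither an energy nor a length. You can start from the same place, with this drawing: `N#Cc1cccc([N:2]=[N+:5]=[N-:6])c1.O=C1OC(=O)[CH:8]=[CH:4]1>>N#Cc1cccc([N:2]2[N:5]=[N:6][C@@H:8]3C(=O)OC(=O)[C@H:4]23)c1`.

As drawn, from left to right, this step is a 1,3-dipolar cycloaddition of an azide to an alkene. Partner A is `N#Cc1cccc([N:2]=[N+:5]=[N-:6])c1`, which bears N2, N5 and N6, and partner B is `O=C1[CH:4]=[CH:8]C(=O)O1`, which bears C4 and C8.

What can you read off the drawing with no computing at all? N2 carries the aryl ring, and a cyano group sits meta to N2 on that ring. N6 is the free end of the azide chain, and N5 stands in the middle. C4 and C8 are the two alkene carbons of a five-membered anhydride ring, and each is joined to a carbonyl carbon. Two bonds form, N2-C4 and N6-C8, and a new ring of five atoms closes onto the anhydride ring. C4-C8 drops to a single bond, and so does N2-N5.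

So how would you reason from here? The forecaster reasoned that the azide would donate into the low-lying empty orbital of the alkene. It reasoned that the two carbonyl groups should pull electron density from C4 and C8. The forecaster thought the cyano group would lower the azide orbitals somewhat, and it reasoned that this would mildly raise the barrier. Then the forecaster guessed a figure for the barrier.

What about the two new bonds? The forecaster argued that N2 should be the better donor. It expected N2-C4 to form first and to be the shorter bond at the transition state, and it expected N6-C8 to lag behind. And the transition state as a whole? The forecaster reasoned that the step should release energy and that bond formation should already be appreciable. It concluded that the transition state would be central.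

Now let us turn to the calculation. Energies are given in free energy (low modes after Grimme, 1 M) at ωB97M-V/def2-TZVP//B3LYP-D3(BJ)/def2-SVP in the gas phase and a barrier is counted from the complex of the two partners, unless something else is named.

Start with the orbitals of the two partners. The gap from the HOMO of partner B to the LUMO of partner A at B3LYP-D3(BJ)/def2-SVP, 6.4 eV, is larger than the gap from the HOMO of partner A to the LUMO of partner B at B3LYP-D3(BJ)/def2-SVP, 3.6 eV.

How high is the climb? You will meet two counts of it here. One count gives a barrier that comes to 11.2 kcal/mol above the separated molecules, in electronic energy at B3LYP-D3(BJ)/def2-SVP in the gas phase. The count to keep in mind is a barrier that comes to 24.6 kcal/mol above the complex of the two partners, in free energy (low modes after Grimme, 1 M) at ωB97M-V/def2-TZVP//B3LYP-D3(BJ)/def2-SVP in the gas phase. The blind forecast of 25.0 kcal/mol for the barrier in free energy (low modes after Grimme, 1 M) above the complex of the two partners at ωB97M-V/def2-TZVP//B3LYP-D3(BJ)/def2-SVP in the gas phase was 0.4 kcal/mol too high, which counts as a hit.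

And where does the path end? The step comes with a reaction energy that comes to -13.4 kcal/mol between the minima at the two ends of the path, in free energy (low modes after Grimme, 1 M) at ωB97M-V/def2-TZVP//B3LYP-D3(BJ)/def2-SVP in the gas phase.

Which partner pays for bending into shape? The electronic distortion energy of partner A at B3LYP-D3(BJ)/def2-SVP in the gas phase, 23.1 kcal/mol, is larger than that of partner B, 9.1 kcal/mol. Against that stands an electronic interaction energy of -20.9 kcal/mol between the two distorted partners at the transition state at B3LYP-D3(BJ)/def2-SVP in the gas phase.

Now look at the two new bonds, one at a time. The optimised structure has N2-C4 at 2.05 Å at the transition state. The forecast of 2.15 Å for N2-C4 was 0.10 Å too long, which counts as a hit. Turn to the other bond, and you find N6-C8 at 2.07 Å. The forecast of 2.35 Å for N6-C8 was 0.28 Å too long. For comparison, the finished ring has N2-C4 at 1.46 Å at the product end of the path and N6-C8 at 1.49 Å.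

How far have these bonds come, then? You need a measure: the bond orders are of Wiberg's kind, in the IAO basis, at B3LYP-D3(BJ)/def2-SVP. The saddle point has N2-C4 with a bond order of 0.38 at the transition state and N6-C8 with a bond order of 0.40. Alongside them stand N2-N5 with a bond order of 1.38, C4-C8 with a bond order of 1.41 and N5-N6 with a bond order of 2.09. N2-C4 stands at 40% of its change in bond order, and N6-C8 stands at 41% of its change in bond order. You can also follow the whole path: the path has a single stage, and along the path N6-C8 and N2-C4 change together. A synchronicity of 0.99 at the transition state is the figure for that.

The blind forecast that the transition state would be central holds: this is a central transition state.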